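I start with the drawing. The nitro member is `C[Si:1](C)(C)[C@H:8]1[CH:4]=[CH:2][C:9]([N+](=O)[O-])=[CH:3]1` and the chloro member is `C[Si:1](C)(C)[C@H:8]1[CH:4]=[CH:2][C:9](Cl)=[CH:3]1`. Each has a ring of five carbons. The trimethylsilyl group sits on C8, the one saturated ring carbon. C8 is bonded to C3 and C4. C4 is double-bonded to C2, C3 is double-bonded to C9, and a single bond joins C2 and C9. The step, drawn for the nitro member, is `C[Si:1](C)(C)[C@H:8]1[CH:4]=[CH:2][C:9]([N+](=O)[O-])=[CH:3]1>>C[Si:1](C)(C)[C@@H:4]1[CH:8]=[CH:3][C:9]([N+](=O)[O-])=[CH:2]1`. Si1-C4 forms and Si1-C8 breaks. C8-C3 rises to a double bond, and C4-C2 drops to a single bond. C2-C9 rises to a double bond, and C9-C3 drops to a single bond.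

Now the one change. The group on C9 is nitro in one member and chloro in the other. C9 has no bond to silicon on either side. It is bonded to neither C8 nor C4. It sits next to C2 and C3, and both of its ring bonds change order.

What would that group do? The forecaster pictured silicon bridging C8 and C4 with negative charge spread over the five ring carbons. It reasoned that a strongly withdrawing group anywhere on that ring should pull charge onto itself and lower the saddle point. The forecaster judged nitro a far stronger acceptor than chlorine. It expected nitro to give back part of the gain by stabilizing the reactant too. The forecaster concluded that the nitro member would have the lower barrier, and it expected a definite gap between the two.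

What follows is electronic energy at ωB97M-V/def2-TZVP on geometries from B3LYP-D3(BJ)/def2-SVP in the gas phase wherever nothing else is named, with each barrier counted from the reactant at its lowest located minimum. The blind forecast that the nitro member would have the lower barrier holds: the barrier in electronic energy above the reactant at its lowest located minimum at ωB97M-V/def2-TZVP//B3LYP-D3(BJ)/def2-SVP in the gas phase for the nitro member, 12.2 kcal/mol, is lower than that for the chloro member, 13.7 kcal/mol. On the size of the gap, the blind forecast of 2.0 kcal/mol for the gap by which the nitro member would lie below the other, both barriers taken in electronic energy above the reactant at its lowest located minimum at ωB97M-V/def2-TZVP//B3LYP-D3(BJ)/def2-SVP in the gas phase, came out 0.5 kcal/mol too large, which counts as a hit. From the nitro member to the chloro member, the barrier in electronic energy above the reactant at its lowest located minimum at ωB97M-V/def2-TZVP//B3LYP-D3(BJ)/def2-SVP in the gas phase of the chloro member lies 1.5 kcal/mol above that of the nitro member.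

Now I look at each transition state. By bond order is meant the Wiberg bond order in the IAO basis, by charge the IAO charge, at B3LYP-D3(BJ)/def2-SVP. I ask about the two silicon bonds, Si1-C8 and Si1-C4, in the nitro member. At the transition state of the nitro member, Si1-C8 and Si1-C4 are about equally far along. I ask the same of the chloro member. At the transition state of the chloro member, Si1-C8 and Si1-C4 are about equally far along. Where on the path does each saddle point stand? The transition state is central in both members.

Next I set the two members side by side, at silicon and at the two carbons it moves between. The two members are about the same in the share of its change in bond order that Si1-C4 has made, the share of its change in bond order that Si1-C8 has made, the charge on Si1, the charge on C8 and the charge on C4, all at the transition state. Where does the step end for each member? The reaction energy in electronic energy between the separate, relaxed molecules of the two sides at ωB97M-V/def2-TZVP//B3LYP-D3(BJ)/def2-SVP in the gas phase for the nitro member, 0.0 kcal/mol, and that for the chloro member, 0.0 kcal/mol, are about the same. One last pair of barriers comes from the method behind the geometries: the barrier in electronic energy above the reactant at its lowest located minimum at B3LYP-D3(BJ)/def2-SVP in the gas phase for the chloro member, 15.0 kcal/mol, is higher than that for the nitro member, 13.7 kcal/mol.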